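A: The forecaster could see the structures, the bonds that change, the level and the medium. It could see no number of the calculation: no energy, no length, no bond order. The step in front of it was `CC(C)(C)C(=O)[C@@H]1C[C@@H:3]2[CH:1]=[CH:9][C@H:2]1[N:4]=[N:5]2>>CC(C)(C)C(=O)[C@@H]1C[CH:3]=[CH:1][CH:9]=[CH:2]1.[N:5]#[N:4]`. As drawn, from left to right, this step is a retro-Diels-Alder loss of dinitrogen from the bicyclic adduct of an azine and an alkene.

B: What do the structures themselves say?

A: C3 and C2 are the two bridgeheads of the bicycle. Three two-atom bridges join them: N5-N4, C1-C9, and a saturated bridge made of a methylene and a ring carbon that bears the tert-butyl ketone group. That ring carbon is bonded to C2, and the methylene is bonded to C3. Two bonds break, C3-N5 and N4-C2.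

B: And the rest of the bonding?

A: In the drawn product C3-C1 rises to a double bond, C2-C9 rises to a double bond, and C9-C1 drops to a single bond. The six-membered ring that remains is `CC(C)(C)C(=O)[C@H]1C=CC=CC1`, and N5 and N4 leave as `N#N`.

B: What would someone reason from that alone, starting with the transition state?

A: The forecaster reasoned that this step should be strongly exothermic because dinitrogen was an exceptionally stable product and the azo linkage weak. It expected an early transition state with the two carbon-nitrogen bonds moderately stretched.

B: And the two lengths? Could the ketone group pull them apart?

A: The forecaster judged the electronic effect through a saturated carbon to be small. It expected C3-N5 and N4-C2 to reach nearly the same length from the near-symmetry of the core. N4-C2 might be marginally longer as the bond nearer the acyl group.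

B: And the barrier?

A: The forecaster judged the barrier from bicyclic azo compounds of this kind. It argued that the built-in alkene should lower the barrier against saturated analogues because the emerging diene would gain conjugation.

B: Now the calculation. How high is the barrier?

A: Unless something else is named, an energy here is an electronic energy at ωB97M-V/def2-TZVP on geometries from B3LYP-D3(BJ)/def2-SVP in the gas phase, and a barrier is counted from the reactant at its lowest located minimum. The calculation gives a -37.2 kcal/mol reaction energy in electronic energy between the separate, relaxed molecules of the two sides at ωB97M-V/def2-TZVP//B3LYP-D3(BJ)/def2-SVP in the gas phase for the step as a whole. The way to the transition state has a 10.1 kcal/mol barrier in electronic energy above the reactant at its lowest located minimum at ωB97M-V/def2-TZVP//B3LYP-D3(BJ)/def2-SVP in the gas phase. The blind forecast of 28.0 kcal/mol for the barrier in electronic energy above the reactant at its lowest located minimum at ωB97M-V/def2-TZVP//B3LYP-D3(BJ)/def2-SVP in the gas phase came out 17.9 kcal/mol too high.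

B: Start with C3-N5. What happens to that distance?

A: The optimised structures have a C3-N5 distance of 1.52 Å at the reactant end of the path and a C3-N5 distance of 1.80 Å at the transition state. The forecast of 2.02 Å for C3-N5 came out 0.22 Å too long.

B: And N4-C2?

A: On the computed path, an N4-C2 distance of 1.52 Å at the reactant end of the path goes with an N4-C2 distance of 1.84 Å at the transition state. The forecast of 2.05 Å for N4-C2 came out 0.21 Å too long.

B: Does the motion across the saddle point involve both bonds?

A: The transition state has a single imaginary frequency of 506i cm-1. Of the stretching of the two breaking bonds in the imaginary mode, C3-N5 makes up 50%.

B: What does the bonding look like at that point?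

A: The bond orders are of Wiberg's kind, in the IAO basis and the charges are IAO charges, at B3LYP-D3(BJ)/def2-SVP. The two breaking bonds show a bond order of 0.61 for C3-N5 at the transition state and a bond order of 0.58 for N4-C2. The nitrogen bridge stands at a bond order of 2.31 for N5-N4. In the carbon frame come a bond order of 1.23 for C3-C1, a bond order of 1.25 for C2-C9 and a bond order of 1.60 for C9-C1.

B: Do the two breaking bonds keep pace?

A: Along the path the bonds change in one stage. Along the path N4-C2 and C3-N5 change together. At the transition state, N4-C2 and C3-N5 are about equally far along, with a synchronicity of 0.97 at the transition state.

B: And how far along the way does that put them?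

A: C3-N5 has covered 35% of the way to its product bond order at the transition state, and N4-C2 has covered 37% of the way to its product bond order. On average the two breaking bonds stand at 36% of their change in bond order. The blind forecast that the transition state would be early holds: this is an early transition state.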